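A: For `C[Si](C)(C)[C:4]1=[CH:1][C:6](=O)[C:8]1(C)C>>C[Si](C)(C)[C:4](=[C:8](C)C)[CH:1]=[C:6]=O`, which bonds change, how high is the barrier, and how much does that barrier depend on the level of theory?

B: Start with the bonds, read from the two drawings. C6-C8 breaks: that is the ring bond between the carbonyl carbon C6 and C8, the carbon with the two methyl groups. No new bond forms between atoms that were apart. C6-C1 rises to a double bond, C4-C8 rises to a double bond, and C1-C4 drops to a single bond. On the left stands a four-membered ring of C4, C1, C6 and C8, with the trimethylsilyl group on C4. On the right the ring is gone: C4 still carries the silyl group, C8 is joined to it with its two methyl groups, and the chain runs on through C1 to C6, which keeps its oxygen. As drawn, from left to right, this step is an electrocyclic ring opening of a cyclobutenone to a vinylketene.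

Which questions stand open? How high above the reactant is the saddle point of this step, what is the energy of the product side against the reactant side, and how far do both numbers differ from one level to the next? The saddle point and the minima on both sides were optimised at B3LYP-D3(BJ)/def2-SVP, and every other level below is a single point on those same geometries. The level is B3LYP-D3(BJ)/def2-SVP in the gas phase and the energies are given in electronic energy, unless something else is named; a barrier is counted from the reactant at its lowest located minimum.

Begin with the level of the geometries themselves. The step has a barrier of 29.5 kcal/mol in electronic energy above the reactant at its lowest located minimum at B3LYP-D3(BJ)/def2-SVP in the gas phase. From left to right, the calculation finds a reaction energy in electronic energy between the separate, relaxed molecules of the two sides at B3LYP-D3(BJ)/def2-SVP in the gas phase that comes to 0.9 kcal/mol.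

What comes out when the functional stays and the basis set is exchanged? On those geometries, the step has a barrier of 29.8 kcal/mol in electronic energy above the reactant at its lowest located minimum at B3LYP-D3(BJ)/6-31G(d)//B3LYP-D3(BJ)/def2-SVP in the gas phase. For the two sides the calculation gives a reaction energy in electronic energy between the separate, relaxed molecules of the two sides at B3LYP-D3(BJ)/6-31G(d)//B3LYP-D3(BJ)/def2-SVP in the gas phase that comes to 2.0 kcal/mol. Going from B3LYP-D3(BJ)/def2-SVP to B3LYP-D3(BJ)/6-31G(d)//B3LYP-D3(BJ)/def2-SVP, in electronic energy in the gas phase, moves the barrier, counted from the reactant at its lowest located minimum, by 0.3 kcal/mol, which counts as about the same.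

Now exchange the functional and leave that basis set in place: what then? On the same geometries, the step carries a barrier of 33.2 kcal/mol in electronic energy above the reactant at its lowest located minimum at M06-2X/6-31G(d)//B3LYP-D3(BJ)/def2-SVP in the gas phase. The two sides come out with a reaction energy in electronic energy between the separate, relaxed molecules of the two sides at M06-2X/6-31G(d)//B3LYP-D3(BJ)/def2-SVP in the gas phase that comes to 2.8 kcal/mol. Going from B3LYP-D3(BJ)/def2-SVP to M06-2X/6-31G(d)//B3LYP-D3(BJ)/def2-SVP, in electronic energy in the gas phase, raises the barrier, counted from the reactant at its lowest located minimum, by 3.7 kcal/mol.

That functional can also be paired with a new basis set, so which numbers belong to this pairing? The step here has a barrier of 32.0 kcal/mol in electronic energy above the reactant at its lowest located minimum at M06-2X/def2-TZVP//B3LYP-D3(BJ)/def2-SVP in the gas phase. Its two sides show a reaction energy in electronic energy between the separate, relaxed molecules of the two sides at M06-2X/def2-TZVP//B3LYP-D3(BJ)/def2-SVP in the gas phase that comes to 0.0 kcal/mol. Going from B3LYP-D3(BJ)/def2-SVP to M06-2X/def2-TZVP//B3LYP-D3(BJ)/def2-SVP, in electronic energy in the gas phase, raises the barrier, counted from the reactant at its lowest located minimum, by 2.5 kcal/mol.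

A third functional remains, on that same basis set. What does it give for the saddle point and for the two sides? The step carries a barrier of 33.8 kcal/mol in electronic energy above the reactant at its lowest located minimum at ωB97X-D/def2-TZVP//B3LYP-D3(BJ)/def2-SVP in the gas phase. Left and right stand at a reaction energy in electronic energy between the separate, relaxed molecules of the two sides at ωB97X-D/def2-TZVP//B3LYP-D3(BJ)/def2-SVP in the gas phase that comes to 3.7 kcal/mol. Going from B3LYP-D3(BJ)/def2-SVP to ωB97X-D/def2-TZVP//B3LYP-D3(BJ)/def2-SVP, in electronic energy in the gas phase, raises the barrier, counted from the reactant at its lowest located minimum, by 4.3 kcal/mol.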